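The groups at the reacting atoms can be read straight from the reaction as drawn, `C[B:2](C)[CH2:4]/[CH:5]=[CH:1]/c1ccccc1Cl>>C[B:2](C)[C@@H:1](c1ccccc1Cl)[CH:5]=[CH2:4]`. In the reactant, `C[B:2](C)[CH2:4]/[CH:5]=[CH:1]/c1ccccc1Cl`, the boron atom B2 carries two methyl groups, and its third bond goes to C4, a methylene carbon with two hydrogens. C4 is joined to C5, which bears one hydrogen, and C5 is joined by a double bond, drawn trans, to C1. C1 bears one hydrogen and a chlorophenyl group, whose chlorine stands on the ring carbon adjacent to the one bonded to C1. In the product, `[CH2:4]=[CH:5][C@@H:1]([B:2](C)C)c1ccccc1Cl`, B2 still carries its two methyl groups, but its third bond goes to C1. That carbon holds four different substituents, namely hydrogen, the boron, the chlorophenyl group and C5, and it is drawn as a stereocentre. C5 and C4 make up a vinyl group, with C4 as its methylene end. As drawn, from left to right, this step is a 1,3-borotropic shift of an allylboron compound.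

Between the two drawn structures, one bond forms and one breaks. B2-C1 forms, a new bond between the boron and the carbon that bears the chlorophenyl group. B2-C4 breaks, and C4 keeps its two hydrogens and its link to C5. C4-C5 rises to a double bond, and C5-C1 drops to a single bond. The three carbons C4, C5 and C1 stay linked in one chain, and the boron moves from one end of that chain to the other. C5 stands in the middle of the chain and has no bond to boron on either side. The carbon that receives the boron is the one bearing the aryl group, while the carbon that gives it up bears two hydrogens. On both sides of the reaction the boron has three bonds to carbon and stands on a carbon next to a double bond. The methyl groups on B2 and the chlorophenyl group on C1 keep their places. No atom carries a formal charge in either structure. Reactant and product are isomers, so nothing enters or leaves in this step.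

At B3LYP-D3(BJ)/def2-SVP in the gas phase: electronic energies, counted from the minimum at the reactant end of the path; a bond's progress is the share made of its change in Wiberg bond order between the path's two ends. This step's barrier is 15.5 kcal/mol and its reaction energy +2.1 kcal/mol. The saddle point has B2-C1 at 1.80 Å (bond order 0.59) and B2-C4 at 1.91 Å (bond order 0.51). There the two forming and breaking bonds have come 56% of their way on the mean; in its class, 135 steps computed alike, the median is 54% and eight of ten lie between 49% and 59%: this step lies inside that span. Up to a reaction energy of +4.5 kcal/mol, their median, these steps make up the less uphill half, with saddle points at a median of 52%; the other half at 54%: 2 points apart, the less uphill half the less far along, but step by step the tie is weak (a correlation of +0.49 between reaction energy and progress; under +0.50): in this class the two halves do not part clearly; this step is of the less uphill half. Three classes computed alike, in the order of their median reaction energies, each with that median and with the median of how far the bonds have come at its saddle points: a gas-phase four-centre addition of a single alcohol molecule across the two carbons of a ketene, 30 steps: -38.7 kcal/mol, 46%; a propargyl Claisen-type [3,3]-sigmatropic rearrangement to an allene, 190 steps: -24.2 kcal/mol, 38%; this step's class, 135 steps: +4.5 kcal/mol, 54%. On a next step of this step's class allow for 5 points to either side of the class's median: eight of ten or more of its steps lie within that.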